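Question: in the step `C[C:8](C(N)[CH2:2][OH:5])=[O:4]>>C[CH:8](C(N)[CH:2]=[O:5])[OH:4]`, which bonds change between which atoms, and what does the barrier of this step say about a next step of its class?

C8 is a ketone carbon: it bears O4 as its carbonyl oxygen and a methyl group, and its third bond runs to the carbon that carries the amino group. C2 stands on the other side of that carbon as a methylene end, with H2 and one other hydrogen, and O5 on C2 bears H5 as a hydroxyl group.

The bonds that change in this step: a carbon-hydrogen bond forms, a hydrogen-oxygen bond forms, a carbon-hydrogen bond breaks, a hydrogen-oxygen bond breaks, a carbon-oxygen single bond becomes a double bond and a carbon-oxygen double bond becomes a single bond; the members of its class, steps that start from one molecule, drawn from two public data sets and recomputed here, share this pattern. Membership goes by the changing bonds and by which of them share an atom, not by what else the molecule bears; the largest member has 10 non-hydrogen atoms.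

The reactant is an amino hydroxy ketone on a chain of four carbons. In the one step, C2-H2 and O5-H5 break, while C8-H2 and O4-H5 form. H2 thus passes between two carbons and H5 between two oxygens. C2-O5 rises to a double bond and C8-O4 drops to a single bond. At the saddle point the reacting atoms C8, H2, C2, O5, H5 and O4 form a ring of six atoms. The product is an amino hydroxy aldehyde: C2 now bears O5 as an aldehyde oxygen, and C8 bears the former H2 and a new hydroxyl group, O4-H5.

Geometries from B3LYP-D3(BJ)/def2-SVP; on them electronic energies in the gas phase, barriers from the minimum at the reactant end of the path. The barrier of this step: 53.4 kcal/mol at B3LYP/def2-SVP; 53.3 kcal/mol at B3LYP-D3(BJ)/def2-SVP; the move, -0.1 kcal/mol. Over 80 steps of the class, computed alike, that change has a median of -0.5 kcal/mol; its middle eight tenths run from -1.2 kcal/mol to +0.1 kcal/mol: this step lies inside that span. A small median move, -0.5 kcal/mol: the allowance is what to mind; for a next step of this class computed alike, add the class's median to its barrier at B3LYP/def2-SVP and allow 0.7 kcal/mol either way for the barrier at B3LYP-D3(BJ)/def2-SVP: the sum lay that near in eight of ten or more of the steps counted. This step's own barriers, 53.4 kcal/mol at B3LYP/def2-SVP and 53.3 kcal/mol at B3LYP-D3(BJ)/def2-SVP, differ by 0.1 kcal/mol; the sum with the median, 52.9 kcal/mol, is 0.4 kcal/mol off, within the allowance; on this step the median added makes the miss larger, not smaller. This step is one of the 80 steps counted.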